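`FC(F)(F)[C:3]1=[C:4](c2ccccn2)[CH2:8][C:1](=[O:9])[CH2:2]1`

On the ring of this ketone I see two groups, both on its carbon-carbon double bond: a trifluoromethyl group on C3 and, on C4, a pyridyl group joined through the ring carbon next to its nitrogen. The reaction as drawn is `FC(F)(F)[C:3]1=[C:4](c2ccccn2)[CH2:8][C:1](=[O:9])[CH2:2]1>>[O+:9]#[C-:1].FC(F)(F)[C:3]([C:4](c1ccccn1)=[CH2:8])=[CH2:2]`. As drawn, from left to right, this step is a cheletropic loss of carbon monoxide from a cyclic ketone to a diene.

The reactant, `[O:9]=[C:1]1[CH2:8][C:4](c2ccccn2)=[C:3](C(F)(F)F)[CH2:2]1`, has a five-membered ring made of a carbonyl carbon, two methylene carbons and two alkene carbons. The carbonyl carbon C1 carries O9 and has C2 and C8 as its ring neighbours. Each of these neighbours is a plain methylene group with two hydrogens. C2 is attached to C3, and C8 is attached to C4, so each methylene stands next to one of the substituted alkene carbons. Neither C3 nor C4 carries a hydrogen. The pyridine nitrogen lies two bonds from C4.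

Two bonds break, C8-C1 and C2-C1, and both of them are at the carbonyl carbon. No new single bond forms anywhere in the drawing, and no hydrogen changes its place. C1 leaves the ring with O9 as carbon monoxide, `[C-:1]#[O+:9]`, and C1-O9 goes from the double bond of the ketone to the triple bond of that small molecule. In the remaining carbon chain, C8-C4 rises to a double bond, C3-C2 rises to a double bond, and C4-C3 drops to a single bond. The diene `[CH2:8]=[C:4]([C:3](=[CH2:2])C(F)(F)F)c1ccccn1` is open-chain, with methylene ends at C2 and C8.

Both barriers are electronic energies in the gas phase, counted from the reactant at its lowest located minimum, on geometries from B3LYP-D3(BJ)/def2-SVP. The barrier of this step: 55.5 kcal/mol at B3LYP-D3(BJ)/def2-SVP; 52.1 kcal/mol at B3LYP-D3(BJ)/def2-TZVP; the move, -3.4 kcal/mol. The class's own record, 378 steps computed alike: a median move of -3.5 kcal/mol, eight of ten from -4.0 kcal/mol to -2.7 kcal/mol: this step lies inside that span. In eight of ten or more of these steps the class's median, added to the barrier at B3LYP-D3(BJ)/def2-SVP, gave the barrier at B3LYP-D3(BJ)/def2-TZVP to within 0.8 kcal/mol: on a next step of the class computed alike allow for that much. Held against this step: the sum, 52.0 kcal/mol, lies 0.1 kcal/mol from the barrier at B3LYP-D3(BJ)/def2-TZVP, 52.1 kcal/mol: inside the allowance.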